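`C=CC[N+:3](=[CH2:8])[O-:9].CC(C)[C:2]#[CH:1]`

Bonds that change in this step: C8-C1 forms and O9-C2 forms. Nothing is marked as breaking outright. In the drawn structures, C8-N3 drops to a single bond, and the triple bond C1-C2 is left as a double bond in the product.

The partners are `C=CC[N+:3](=[CH2:8])[O-:9]` and `CC(C)[C:2]#[CH:1]`. In the former, N3 carries the formal plus charge, O9 the formal minus charge, and C8 is a methylene end; the allyl group on N3 stays as drawn throughout. In the alkyne, C1 is the terminal carbon and C2 carries the isopropyl group. So the methylene carbon joins the terminal carbon, and the oxygen joins the substituted carbon. The product `C=CC[N:3]1[CH2:8][CH:1]=[C:2](C(C)C)[O:9]1` has both formal charges gone and a ring made of N3, C8, C1, C2 and O9. At the saddle point the reacting atoms form a ring of five atoms.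

Note to self on how the numbers were made. The saddle point and the minima on both sides were optimised at B3LYP-D3(BJ)/def2-SVP in the gas phase. All other levels are single points on those geometries.

Open questions: how high is the barrier at the level of the geometries? What does each of the other five levels do to that number? And what does the reaction energy come to at each level?

Convention before any energy: what follows is electronic energy at B3LYP-D3(BJ)/def2-SVP in the gas phase wherever nothing else is named, with each barrier counted from the separated molecules.

Shifts come before the barriers themselves, starting with the three levels that share the name of the geometry's own. Going from B3LYP-D3(BJ)/def2-SVP to B3LYP-D3(BJ)/6-31G(d)//B3LYP-D3(BJ)/def2-SVP, in electronic energy in the gas phase, moves the barrier, counted from the separated molecules, by 0.9 kcal/mol, which counts as about the same. Next, going from B3LYP-D3(BJ)/def2-SVP to B3LYP-D3(BJ)/def2-TZVP//B3LYP-D3(BJ)/def2-SVP, in electronic energy in the gas phase, raises the barrier, counted from the separated molecules, by 4.7 kcal/mol.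

Now the other family of levels. Going from B3LYP-D3(BJ)/def2-SVP to M06-2X/6-31G(d)//B3LYP-D3(BJ)/def2-SVP, in electronic energy in the gas phase, raises the barrier, counted from the separated molecules, by 1.6 kcal/mol. With the next basis set, going from B3LYP-D3(BJ)/def2-SVP to M06-2X/6-311+G(d,p)//B3LYP-D3(BJ)/def2-SVP, in electronic energy in the gas phase, raises the barrier, counted from the separated molecules, by 4.6 kcal/mol. Finally, going from B3LYP-D3(BJ)/def2-SVP to M06-2X/def2-TZVP//B3LYP-D3(BJ)/def2-SVP, in electronic energy in the gas phase, raises the barrier, counted from the separated molecules, by 6.1 kcal/mol.

For the barriers as such, on the geometries optimised at B3LYP-D3(BJ)/def2-SVP, the saddle point's and those of the minima on both sides, the barrier in electronic energy above the separated molecules in the gas phase comes to 6.5 kcal/mol at B3LYP-D3(BJ)/def2-SVP, 5.6 kcal/mol at B3LYP-D3(BJ)/6-31G(d), 11.2 kcal/mol at B3LYP-D3(BJ)/def2-TZVP, 11.1 kcal/mol at M06-2X/6-311+G(d,p), 8.0 kcal/mol at M06-2X/6-31G(d) and 12.6 kcal/mol at M06-2X/def2-TZVP.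

Reaction energies get their own paragraph, same order of levels. The geometry's own level has a reaction energy of -53.1 kcal/mol in electronic energy between the separate, relaxed molecules of the two sides at B3LYP-D3(BJ)/def2-SVP in the gas phase. Then comes a reaction energy of -55.1 kcal/mol in electronic energy between the separate, relaxed molecules of the two sides at B3LYP-D3(BJ)/6-31G(d)//B3LYP-D3(BJ)/def2-SVP in the gas phase. The third entry is a reaction energy of -44.8 kcal/mol in electronic energy between the separate, relaxed molecules of the two sides at B3LYP-D3(BJ)/def2-TZVP//B3LYP-D3(BJ)/def2-SVP in the gas phase. In the other family the calculation finds a reaction energy of -59.6 kcal/mol in electronic energy between the separate, relaxed molecules of the two sides at M06-2X/6-31G(d)//B3LYP-D3(BJ)/def2-SVP in the gas phase. After that stands a reaction energy of -52.0 kcal/mol in electronic energy between the separate, relaxed molecules of the two sides at M06-2X/6-311+G(d,p)//B3LYP-D3(BJ)/def2-SVP in the gas phase. The final entry is a reaction energy of -50.9 kcal/mol in electronic energy between the separate, relaxed molecules of the two sides at M06-2X/def2-TZVP//B3LYP-D3(BJ)/def2-SVP in the gas phase.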